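How high is the barrier of the step below at each of three levels of theory, and how far do those levels differ for this one saddle point?

The bonds to be made and broken stand in `CC(C)C[CH-:2][S@+:3](C)[CH:5](C)[CH3:4]>>CC(C)C[CH2:2][S:3]C.C[CH:5]=[CH2:4]`: H4-C2 forms, H4-C4 breaks and C5-S3 breaks. C4-C5 rises to a double bond. On the left, C2 carries a formal negative charge and is bonded to S3, which carries a formal positive charge, a methyl group and C5. C5 in turn bears a methyl group and C4, the carbon that holds H4. H4 thus passes from C4 to C2. S3 keeps C2 and its methyl group, which gives the neutral sulfide `CSCCC(C)C`, while C4 and C5 end up in the alkene `C=CC`. The step drawn here, read from left to right, is an alpha',beta elimination of a free sulfonium ylide over five centres, the ylide carbon taking the beta hydrogen, giving an alkene and a sulfide.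

The saddle point and the minima on both sides were optimised at B3LYP-D3(BJ)/def2-SVP, and every other level here is a single point on those geometries. Two questions are open: how high does the saddle point stand above the reactant at each level, and what does each level give for the two sides of the reaction? The level is B3LYP-D3(BJ)/def2-SVP in the gas phase, the energies are given in electronic energy and a barrier is counted from the reactant at its lowest located minimum, unless something else is named.

For the geometry's own level, the calculation finds a 9.7 kcal/mol barrier above the reactant at its lowest located minimum, in electronic energy at B3LYP-D3(BJ)/def2-SVP in the gas phase. The single points come next, taken in the order of their basis sets. The first of them yields a 15.4 kcal/mol barrier above the reactant at its lowest located minimum, in electronic energy at M06-2X/6-31G(d)//B3LYP-D3(BJ)/def2-SVP in the gas phase. The second yields an 18.4 kcal/mol barrier above the reactant at its lowest located minimum, in electronic energy at M06-2X/def2-TZVP//B3LYP-D3(BJ)/def2-SVP in the gas phase.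

Now the two sides of the reaction. The optimised molecules have a -30.8 kcal/mol reaction energy between the separate, relaxed molecules of the two sides, in electronic energy at B3LYP-D3(BJ)/def2-SVP in the gas phase. The first single point puts in its place a -33.1 kcal/mol reaction energy between the separate, relaxed molecules of the two sides, in electronic energy at M06-2X/6-31G(d)//B3LYP-D3(BJ)/def2-SVP in the gas phase. The second brings a -29.4 kcal/mol reaction energy between the separate, relaxed molecules of the two sides, in electronic energy at M06-2X/def2-TZVP//B3LYP-D3(BJ)/def2-SVP in the gas phase.

How far does each single point stand from the geometry's own level for the barrier? For the first of them, set against B3LYP-D3(BJ)/def2-SVP, M06-2X/6-31G(d)//B3LYP-D3(BJ)/def2-SVP raises the barrier, counted from the reactant at its lowest located minimum, by 5.7 kcal/mol; both barriers are in electronic energy in the gas phase. For the second, set against B3LYP-D3(BJ)/def2-SVP, M06-2X/def2-TZVP//B3LYP-D3(BJ)/def2-SVP raises the barrier, counted from the reactant at its lowest located minimum, by 8.7 kcal/mol; both barriers are in electronic energy in the gas phase.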